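Read as drawn, the reaction `COC(=O)[C:6]1=[C:1]([N+](=O)[O-])[C@@H:9]2CC[C@H:5]1[C:7]2=[O:8]>>COC(=O)[C:6]1=[CH:5]CC[CH:9]=[C:1]1[N+](=O)[O-].[C-:7]#[O+:8]` puts a nitro group on C1 and a methyl ester group on C6, the two ends of the one carbon-carbon double bond in the reactant. Each of these carbons has a bridgehead carbon as its other ring neighbour: C9, bearing one hydrogen, stands next to the nitro-bearing C1, and C5, also bearing one hydrogen, stands next to the ester-bearing C6. Three bridges run between C5 and C9. One is the pair C6 and C1, one is a pair of unlabelled methylene carbons, and the third is the single carbon C7, a ketone carbon doubly bonded to O8. The skeleton therefore holds two five-membered rings and one six-membered ring.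

The product side shows what has to happen. C7 and O8 leave as carbon monoxide, so the two bonds that held C7 to the skeleton must break: C9-C7 and C5-C7. What stays is the six-membered ring, with no bridge across it. No bond forms between atoms that were apart, and one molecule gives two. The ring of the product is a diene: C6-C5 and C9-C1 are drawn double, joined through the single bond C1-C6. The nitro group and the ester group thus stand on the two inner carbons of that diene, and no bond at the two methylene carbons changes. The drawings give the bonds that change and leave open the height of the saddle point between the two sides.

Energies are electronic, at B3LYP-D3(BJ)/def2-SVP; the barrier is counted from the minimum at the reactant end of the path; each number in a solvent rests on single points at the gas-phase geometries and is set against the gas phase; 0.5 kcal/mol or less counts as about the same. The calculation finds a barrier of 31.1 kcal/mol in the gas phase. In acetonitrile the conductor-like model raises the barrier by 0.7 kcal/mol and SMD raises it by 2.1 kcal/mol. In toluene the conductor-like model raises the barrier by 0.4 kcal/mol and SMD raises it by 1.8 kcal/mol: the first counts as about the same as in the gas phase. In the conductor-like model the barrier comes out about the same in acetonitrile and in toluene: 0.3 kcal/mol apart. By charge is meant the IAO charge. The labelled atoms are C1 and C6, the ring carbons bearing the nitro and ester groups, C5 and C9, the bridgeheads, and C7 and O8, the ketone carbon and its oxygen: C9-C7 and C5-C7 break, C9-C1 and C6-C5 rise to double bonds, C1-C6 drops to a single bond, and C7-O8 is drawn double in the reactant and triple in the product. Signs aside, the labelled atoms bear 0.44 e less charge at the transition state than at the reactant end of the path. Of every 100 steps computed alike whose labelled atoms bear over 0.10 e less charge, signs aside, at the transition state, acetonitrile in the conductor-like model lowers the barrier in 31, leaves it about the same in 35 and raises it in 34: this step is one of the 34 with the higher barrier; in SMD acetonitrile raises this step's barrier.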